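In `[N-:4]=[N+:2]=[O:7].CC(=O)N(C)[CH:8]=[CH2:5]>>CC(=O)N(C)[C@@H:8]1[N:4]=[N:2][O:7][CH2:5]1`, the bonds to be made are O7-C5 and N4-C8, and no atom leaves either molecule. The step drawn here, read from left to right, is a 1,3-dipolar cycloaddition of nitrous oxide to an alkene. The nitrous oxide is a chain of three atoms with N2 in the centre, where it bears a formal positive charge and a double bond to each neighbour; the terminal N4 bears a formal negative charge, and O7 at the other end bears no formal charge. The alkene has two carbons. C5 is a methylene end with two hydrogens, while C8 bears one hydrogen and the nitrogen of an amide, and that nitrogen also carries a methyl group and an acetyl group. O7 attaches to the methylene end and N4 to the amide-bearing carbon. C5-C8 drops to a single bond, and O7-N2 drops to a single bond. New in the product is a five-membered ring that carries no formal charges, in which C5 is a methylene between O7 and C8, and C8 is a stereocentre bearing N4, C5, one hydrogen and the amide nitrogen. In this class two molecules meet at the saddle point; its barriers here are measured from the separated molecules, at B3LYP-D3(BJ)/def2-SVP, on that level's own geometries and harmonic frequencies, each gas ideal at 1 atm, 298.15 K. A free energy of activation holds more than the electronic barrier: the changes in zero-point energy and thermal enthalpy, and the entropy change times minus the temperature. This step's barrier is 27.4 kcal/mol in electronic energy and 39.2 kcal/mol in free energy: a correction of +11.8 kcal/mol. +11.7 kcal/mol is the entropy term by itself: where two molecules moved and turned freely, one unit does so at the saddle point, and the rest has become vibration. The corrections of 284 counted steps of the class have a median of +12.1 kcal/mol; four fifths lie from +11.7 kcal/mol to +12.7 kcal/mol; the step told here lies inside that range. Adding 12.1 kcal/mol to the electronic barrier of each of these steps gave the one in free energy to within 0.6 kcal/mol in at least four cases in five: the margin to keep. Tried on this step: 27.4 kcal/mol and 12.1 kcal/mol add up to 39.5 kcal/mol; the calculation gives 39.2 kcal/mol: 0.3 kcal/mol off, inside the margin.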